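Start at the reacting carbons in `O=c1o[cH:4][c:8](C(F)(F)F)[cH:9][cH:6]1.[CH:1]#[CH:2]>>O=C1O[C@@H:4]2[C:8](C(F)(F)F)=[CH:9][C@H:6]1[CH:1]=[CH:2]2`: on the pyrone, C4 carries one hydrogen and is bonded to the ring oxygen, and its other carbon neighbour, C8, bears the trifluoromethyl group; C6 carries one hydrogen and is bonded to the carbonyl carbon of the ring, and its other neighbour is C9, which has a hydrogen of its own. The step drawn here, read from left to right, is a Diels-Alder reaction of a 2-pyrone with an alkyne. The alkyne partner is acetylene itself, with one hydrogen on each of C1 and C2 and no other group on either end. The product side is one molecule, a bridged bicyclic lactone. Two bonds form: C6-C1 and C4-C2. C8-C4 drops to a single bond, and C6-C9 drops to a single bond as well. C9-C8 rises to a double bond. C1-C2, a triple bond in acetylene, is a double bond in the product. C4 has four single bonds in the product: to its hydrogen, the ring oxygen, C8 and C2. C6 has four as well: to its hydrogen, the carbonyl carbon, C9 and C1. Three bridges of two atoms each join C4 to C6: the ring oxygen with the carbonyl carbon, C8 with C9, and C2 with C1.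

One set of geometries, optimised at B3LYP-D3(BJ)/def2-SVP, serves both levels; the comparison is of electronic energies in the gas phase; by reaction energy is meant the difference between the separate, relaxed molecules of the two sides. For this step the calculation gives a reaction energy of -37.0 kcal/mol at M06-2X/def2-TZVP and of -41.0 kcal/mol at ωB97M-V/def2-TZVP; that is a shift of -4.0 kcal/mol. Over 389 counted steps of this class, the median shift is -4.9 kcal/mol and eight of ten fall between -5.9 kcal/mol and -4.3 kcal/mol; this step is among those counted and lies over that span. For a further step of this class, take 4.9 kcal/mol off its reaction energy at M06-2X/def2-TZVP to estimate the one at ωB97M-V/def2-TZVP, give or take 1.0 kcal/mol, as far as that span reaches from the median; it is the shift's spread that the margin measures: how near either level comes to the true value is another matter. This step by the rule: -37.0 kcal/mol less 4.9 kcal/mol comes to -41.9 kcal/mol, against -41.0 kcal/mol at ωB97M-V/def2-TZVP, 0.9 kcal/mol away, inside the margin; since the margin is the span's longer side, a step beyond the end nearer the median can still lie inside it.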